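How much does the barrier of a ring closure depend on the group that sits directly on a reacting atom? The pair to look at is the 4-cyanophenyl member, `C/[C:1](=[N:6]\C1CC1)[N-:7][N+:2]#[C:4]c1ccc(C#N)cc1>>C[c:1]1[n:6](C2CC2)[c:4](-c2ccc(C#N)cc2)[n:2][n:7]1`, and the cyclopropyl member, `C/[C:1](=[N:6]\C1CC1)[N-:7][N+:2]#[C:4]C1CC1>>C[c:1]1[n:6](C2CC2)[c:4](C2CC2)[n:2][n:7]1`. Both open-chain reactants share one backbone. C1 carries a methyl group and is double-bonded to N6, which bears a cyclopropyl group in both members. C1 is also joined to the formally negative N7, N7 is joined to the formally positive N2, and N2 is triply bonded to C4. The two structures part at one place only, the substituent on C4: one member has a 4-cyanophenyl group there, the other a cyclopropyl group. Each product holds a five-membered ring. The bond drawn as new is C4-N6, which joins the end of the chain to N6. The varied group thus stands on an atom that gains a bond, neither one atom away from it nor further off.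

Two questions are open. Does the exchange on C4 change the barrier, and by how much? And what does C4-N6 look like at each transition state? For the energies, the level is ωB97M-V/def2-TZVP//B3LYP-D3(BJ)/def2-SVP in the gas phase, the energies are given in electronic energy and a barrier is counted from the reactant at its lowest located minimum, unless something else is named. Going from the cyclopropyl member to the 4-cyanophenyl member raises the barrier in electronic energy above the reactant at its lowest located minimum at ωB97M-V/def2-TZVP//B3LYP-D3(BJ)/def2-SVP in the gas phase by 1.4 kcal/mol, from 2.8 kcal/mol to 4.2 kcal/mol.

The new bond at C4 is the place to look now. The optimised structures show C4-N6 at 2.44 Å at the transition state of the 4-cyanophenyl member and C4-N6 at 2.47 Å at the transition state of the cyclopropyl member. Bond orders are Wiberg bond orders in the IAO basis, at B3LYP-D3(BJ)/def2-SVP. How far has C4-N6 come at each saddle point? The share of its change in bond order that C4-N6 has made at the transition state of the cyclopropyl member, 11%, and that at the transition state of the 4-cyanophenyl member, 14%, are about the same. As for the position of the saddle point along the path, the transition state is early in both members.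

The step ends at the two ring compounds, `Cc1nnc(-c2ccc(C#N)cc2)n1C1CC1` and `Cc1nnc(C2CC2)n1C1CC1`. The reaction energy in electronic energy between the reactant and the product, each at its lowest located minimum at ωB97M-V/def2-TZVP//B3LYP-D3(BJ)/def2-SVP in the gas phase for the cyclopropyl member, -63.2 kcal/mol, and that for the 4-cyanophenyl member, -63.3 kcal/mol, are about the same. At the level of the geometries, the barrier in electronic energy above the reactant at its lowest located minimum at B3LYP-D3(BJ)/def2-SVP in the gas phase for the cyclopropyl member, 4.5 kcal/mol, and that for the 4-cyanophenyl member, 4.9 kcal/mol, are about the same.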